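`CO/[CH:6]=[CH:1]/[CH:8]=[CH2:2].O=C/[CH:4]=[CH:7]/C(F)(F)F`

Four dienes, one dienophile. The dienophile `O=C/[CH:4]=[CH:7]/C(F)(F)F` carries an aldehyde group on C4 and a trifluoromethyl group on C7, and those two carbons are joined by the double bond that reacts. Each diene has a bare methylene end at C2 and a substituent at the opposite end, C6, with C1 and C8 in the middle carrying hydrogen alone. The group on C6 is what varies: methoxy in `C=C/C=C/OC`, nitro in `C=C/C=C/[N+](=O)[O-]`, methylthio in `C=C/C=C/SC`, methyl in `C=C/C=C/C`. The whole reaction, written out for the methoxy member: `CO/[CH:6]=[CH:1]/[CH:8]=[CH2:2].O=C/[CH:4]=[CH:7]/C(F)(F)F>>CO[C@H:6]1[CH:1]=[CH:8][CH2:2][C@@H:4](C=O)[C@@H:7]1C(F)(F)F`. The same labels serve all four members.

What all four share: C2-C4 and C6-C7 form, two new bonds. The reacting atoms C2, C8, C1, C6, C7 and C4 make up a ring of six atoms at the transition state. In the same step C8-C1 rises to a double bond, while C2-C8, C1-C6 and C4-C7 each drop to a single bond.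

Where the varying group sits: directly on a carbon that takes up a new bond, and that bond goes to C7, the carbon holding the trifluoromethyl group. C2, at the other end of the diene, bonds to C4, the carbon holding the aldehyde group.

Grouping by the atom attached to C6: methoxy and methylthio are built alike, with oxygen in one and sulfur in the other, each linking C6 to a methyl group. The nitro group attaches through nitrogen, drawn with a formal positive charge and two oxygens, one of them with a formal negative charge. The methyl group attaches through carbon, and its member has no heteroatom on C6 at all.

What would one expect from these structures? The forecaster reasoned that both groups on the dienophile pulled electron density away from the reacting double bond. It reasoned that the barrier would then depend chiefly on how strongly the group on C6 pushed electron density into the diene, and that a stronger push would narrow the gap between the diene's filled orbital and the dienophile's empty one. The forecaster expected the methoxy and methylthio groups to donate through their lone pairs. It thought that sulfur's lone pair would raise the filled orbital more strongly than oxygen's, and that it would respond better to charge separation at the transition state. The methylthio member should therefore have the lowest barrier, with the methoxy member close behind. The methyl group was expected to donate only weakly, and that diene should sit clearly above those two. The nitro group was expected to withdraw electron density and widen the gap, and the forecaster concluded that this member would have the highest barrier by a clear margin.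

Now the energies. Throughout these notes, the level is ωB97M-V/def2-TZVP//B3LYP-D3(BJ)/def2-SVP in the gas phase and the energies are given in electronic energy, unless something else is named; a barrier is counted from the separated molecules. On the order of the barriers: the blind forecast that the barriers would rise in the order the methylthio member, the methoxy member, the methyl member and the nitro member holds as far as the calculation tells them apart: in rising order of the barrier in electronic energy above the separated molecules at ωB97M-V/def2-TZVP//B3LYP-D3(BJ)/def2-SVP in the gas phase: the methylthio member, 14.7 kcal/mol, and the methyl member, 15.1 kcal/mol, and the methoxy member, 15.3 kcal/mol, about the same; the nitro member, 17.3 kcal/mol. Over the four dienes that comes to a range of 2.6 kcal/mol between the lowest and the highest value of the barrier in electronic energy above the separated molecules at ωB97M-V/def2-TZVP//B3LYP-D3(BJ)/def2-SVP in the gas phase in the series. At this level, the methyl member's barrier is about the same as those of the methylthio and methoxy members, rather than clearly above them as the forecaster expected.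

Which other quantity changes from member to member? Reaction energy is the one to try. In rising order of the reaction energy in electronic energy between the separate, relaxed molecules of the two sides at ωB97M-V/def2-TZVP//B3LYP-D3(BJ)/def2-SVP in the gas phase: the nitro member, -47.1 kcal/mol, and the methyl member, -46.6 kcal/mol, about the same; the methylthio member, -44.8 kcal/mol; the methoxy member, -43.3 kcal/mol.

Next, how far the forming bonds have come at the saddle point. For this part, the bond orders are of Wiberg's kind, in the IAO basis, at B3LYP-D3(BJ)/def2-SVP. The transition state is early in all four members.

Member by member, oxygen-linked group to begin with: C2-C4 has made 35% of its change in bond order at the transition state of the methoxy member, and C6-C7 has made 36% of its change in bond order. At the transition state of the methoxy member, C6-C7 and C2-C4 are about equally far along. Turning to the nitro group, C2-C4 has made 29% of its change in bond order at the transition state of the nitro member, and C6-C7 has made 39% of its change in bond order. With sulfur on C6, C2-C4 has made 34% of its change in bond order at the transition state of the methylthio member, and C6-C7 has made 38% of its change in bond order. And for the methyl group, C2-C4 has made 28% of its change in bond order at the transition state of the methyl member, and C6-C7 has made 39% of its change in bond order.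

How evenly do the two forming bonds change across the four? In rising order of the synchronicity at the transition state: the methyl member, 0.84, and the nitro member, 0.85, about the same; the methylthio member, 0.94, and the methoxy member, 0.98, about the same.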